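The bonds that have to be made and broken stand in the labels of the reaction as drawn: `C[S:9]c1cc(F)cc(F)c1.C1CC1[C:4](=[O:6])[O:2][OH:7]>>C[S@:9](c1cc(F)cc(F)c1)=[O:7].C1CC1[C:4]([OH:6])=[O:2]`. The step drawn here, read from left to right, is an oxidation of a sulfide or thiophene at sulfur by a peracid. Two bonds form, S9-O7 and H7-O6, and two bonds break, O7-H7 and O7-O2. Two others change their order: O2-C4 rises to a double bond and C4-O6 drops to a single bond. The sulfide is `C[S:9]c1cc(F)cc(F)c1`. Its S9 carries two groups, a methyl group and a benzene ring with a fluorine on each of the two positions meta to the carbon joined to sulfur. S9 bears no oxygen in this reactant. The peracid is `[O:6]=[C:4]([O:2][OH:7])C1CC1`. Its C4 bears three groups: a cyclopropyl group, which is a three-membered carbon ring joined to C4 through one ring carbon; the doubly bonded O6; and the singly bonded O2. O2 is joined to O7, and O7 bears H7, which makes O7 the end oxygen of the peroxide unit. The carbon-fluorine bonds, the ring bonds and the bonds from S9 to its two carbon groups stand outside the list of changes. In the products, O7 has passed from O2 to S9, and H7 has passed from O7 to O6. S9 now bears doubly bonded O7 beside its methyl group and its fluorinated ring, and it is drawn as a stereocentre of one defined configuration. C4 now bears doubly bonded O2 and a hydroxyl group made of O6 and the former H7, beside the same cyclopropyl group. On geometries from B3LYP-D3(BJ)/def2-SVP throughout: electronic energies in the gas phase, with barriers from the separated molecules. From M06-2X/def2-TZVP to ωB97M-V/def2-TZVP this step's barrier goes from 22.2 kcal/mol to 18.4 kcal/mol: by -3.8 kcal/mol. The 56 steps of its class computed alike show -3.1 kcal/mol in the median for that change, eight of ten between -3.6 kcal/mol and -2.9 kcal/mol: this step lies under the lower end of that span. In eight of ten or more of these steps the class's median, added to the barrier at M06-2X/def2-TZVP, gave the barrier at ωB97M-V/def2-TZVP to within 0.5 kcal/mol: on a next step of the class computed alike allow for that much. For this step the sum did not come within the allowance: 19.1 kcal/mol, 0.7 kcal/mol from its barrier at ωB97M-V/def2-TZVP.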